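Student: When a paper quotes a barrier for a step like this one, how far does the number differ from one level of theory to another?

Tutor: Let us begin with the molecule itself, `C[CH:3]([NH:8]C=O)[CH3:4]`. The carbon C3 carries four things: the hydrogen H3, the methyl carbon C4, a second methyl group, and the nitrogen N8. That nitrogen bears a hydrogen of its own and a formyl group. Now look at what is drawn on the product side, `C[C-:3]=[NH+:8]C=O` and `[CH4:4]`. Methane has left, and it is built from C4 and H3, two neighbours that both sat on C3. So C4-C3 breaks, C3-H3 breaks, and C4-H3 forms. What remains has C3 with a formal negative charge, N8 with a formal positive charge, and C3-N8 rises to a double bond as drawn. At the saddle point C3, C4 and H3 form a ring of three atoms, while the changing bond to N8 lies outside that ring.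

The saddle point and the minima on both sides of it were optimised at B3LYP-D3(BJ)/def2-SVP; every other level is a single-point energy on those structures. Two questions are open. How high is the climb at the level that found the geometries? And what does each of the other levels make of the same climb?

One convention comes before any energy: barriers are counted from the minimum at the reactant end of the path; unless something else is named they are given in electronic energy, in the gas phase, at B3LYP-D3(BJ)/def2-SVP.

For the climb at the geometry's own level, the calculation finds a barrier of 84.6 kcal/mol in electronic energy above the minimum at the reactant end of the path at B3LYP-D3(BJ)/def2-SVP in the gas phase. I take the other levels by name, one after another. With the dispersion term left out we have a barrier of 84.5 kcal/mol in electronic energy above the minimum at the reactant end of the path at B3LYP/def2-SVP//B3LYP-D3(BJ)/def2-SVP in the gas phase. Next comes a barrier of 89.7 kcal/mol in electronic energy above the minimum at the reactant end of the path at M06-2X/def2-TZVP//B3LYP-D3(BJ)/def2-SVP in the gas phase. The fourth level yields a barrier of 89.1 kcal/mol in electronic energy above the minimum at the reactant end of the path at ωB97M-V/def2-TZVP//B3LYP-D3(BJ)/def2-SVP in the gas phase.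

The reaction energies deserve a paragraph of their own. Between reactant and the pair of products, the geometry's own level has a reaction energy of 66.1 kcal/mol in electronic energy between the minima at the two ends of the path at B3LYP-D3(BJ)/def2-SVP in the gas phase. The second level returns a reaction energy of 64.2 kcal/mol in electronic energy between the minima at the two ends of the path at B3LYP/def2-SVP//B3LYP-D3(BJ)/def2-SVP in the gas phase. Then we meet a reaction energy of 66.8 kcal/mol in electronic energy between the minima at the two ends of the path at M06-2X/def2-TZVP//B3LYP-D3(BJ)/def2-SVP in the gas phase, and finally a reaction energy of 64.8 kcal/mol in electronic energy between the minima at the two ends of the path at ωB97M-V/def2-TZVP//B3LYP-D3(BJ)/def2-SVP in the gas phase.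

Now your question proper, the shifts of the barrier against the geometry's own level, in the same order. To start, going from B3LYP-D3(BJ)/def2-SVP to B3LYP/def2-SVP//B3LYP-D3(BJ)/def2-SVP, in electronic energy in the gas phase, moves the barrier, counted from the minimum at the reactant end of the path, by 0.1 kcal/mol, which counts as about the same. Then, going from B3LYP-D3(BJ)/def2-SVP to M06-2X/def2-TZVP//B3LYP-D3(BJ)/def2-SVP, in electronic energy in the gas phase, raises the barrier, counted from the minimum at the reactant end of the path, by 5.1 kcal/mol. And for the remaining level, going from B3LYP-D3(BJ)/def2-SVP to ωB97M-V/def2-TZVP//B3LYP-D3(BJ)/def2-SVP, in electronic energy in the gas phase, raises the barrier, counted from the minimum at the reactant end of the path, by 4.4 kcal/mol.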